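Let us write the step on the board and look at it for a while: `N#CC[N:8]=[N+:9]=[N-:5].CC(=O)c1ccc(C[C:6]#[CH:7])cc1>>CC(=O)c1ccc(C[c:6]2[n:5][n:9][n:8](CC#N)[cH:7]2)cc1`. The forecaster pictured both molecules bending out of their linear shapes, and it reasoned that the azide would have to pay for distorting its terminal nitrogen. Before we follow that thought, we name what stands on the board. The step drawn here, read from left to right, is a 1,3-dipolar cycloaddition of an azide to an alkyne. Partner A is `N#CC[N:8]=[N+:9]=[N-:5]`, which bears N5, N8 and N9, and partner B is `[CH:7]#[C:6]Cc1ccc(C(C)=O)cc1`, which bears C6 and C7.

We read the drawing slowly. In partner A the nitrogen chain runs N8, N9, N5, and N8 carries a methylene group that ends in the cyano group. In partner B the triple bond joins C6 to the terminal carbon C7, and C6 carries a methylene group tied to a benzene ring with an acetyl group para to it. Two bonds form, N8-C7 and N5-C6. The product is drawn with a five-membered ring.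

Now we go back to the forecaster. The forecaster argued that the cyano group should lower the empty orbital of the azide and ease the barrier somewhat. It reasoned that the methylene group in partner B would insulate the ring from the triple bond, so that partner B should behave as a plain terminal alkyne. The forecaster judged that the cost of bending and the help of the cyano group should fix the height of the barrier. The forecaster expected N8-C7 to be the shorter of the two new bonds at the transition state because C7 should carry the larger coefficient of the filled orbital of the alkyne. N5-C6 would then be the longer one. The forecaster pictured the ring as only partly closed at the saddle point. It expected the bond orders to stand midway through their change and the transition state to be central.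

Now we turn to what the calculation gives. What follows is free energy (low modes after Grimme, 1 M) at ωB97M-V/def2-TZVP on geometries from B3LYP-D3(BJ)/def2-SVP in the gas phase, with each barrier counted from the complex of the two partners, wherever nothing else is named. The bond orders are of Wiberg's kind, in the IAO basis and the charges are IAO charges, at B3LYP-D3(BJ)/def2-SVP. We begin at the saddle point itself, which has a single imaginary frequency of 414i cm-1. The height of that saddle point is a barrier of 25.9 kcal/mol at ωB97M-V/def2-TZVP//B3LYP-D3(BJ)/def2-SVP in the gas phase, in free energy (low modes after Grimme, 1 M), above the complex of the two partners. The blind forecast of 27.0 kcal/mol for the barrier in free energy (low modes after Grimme, 1 M) above the complex of the two partners at ωB97M-V/def2-TZVP//B3LYP-D3(BJ)/def2-SVP in the gas phase turned out 1.1 kcal/mol too high, which counts as a hit. The path then runs on to the product, and the step as a whole comes to a reaction energy of -62.7 kcal/mol at ωB97M-V/def2-TZVP//B3LYP-D3(BJ)/def2-SVP in the gas phase, in free energy (low modes after Grimme, 1 M), between the minima at the two ends of the path. Along the path the bonds change in one stage.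

Next we write the frontier orbitals of the separate molecules side by side. Partner A has the HOMO of partner A at -7.9 eV at B3LYP-D3(BJ)/def2-SVP and the LUMO of partner A at -1.6 eV at B3LYP-D3(BJ)/def2-SVP. Partner B has the HOMO of partner B at -6.9 eV at B3LYP-D3(BJ)/def2-SVP and the LUMO of partner B at -1.7 eV at B3LYP-D3(BJ)/def2-SVP. The gap from the HOMO of partner A to the LUMO of partner B at B3LYP-D3(BJ)/def2-SVP, 6.2 eV, is larger than the gap from the HOMO of partner B to the LUMO of partner A at B3LYP-D3(BJ)/def2-SVP, 5.3 eV. We then ask how much charge has crossed between the two molecules at the saddle point. Partner A has taken up 0.04 e of charge at the transition state, and partner B has given up 0.04 e of charge at the transition state.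

Now we take a ruler to the two new bonds. The optimised structure has N8-C7 measuring 2.21 Å at the transition state. The forecast of 2.15 Å for N8-C7 turned out 0.06 Å too short, which counts as a hit. The same structure has N5-C6 measuring 2.18 Å. The forecast of 2.25 Å for N5-C6 turned out 0.07 Å too long, which counts as a hit. For comparison we put up N8-C7 measuring 1.36 Å at the product end of the path and N5-C6 measuring 1.37 Å. In the motion across the saddle point, N8-C7 makes up 37% of the stretching of the two forming bonds in the imaginary mode, and N5-C6 makes up 63% of the stretching of the two forming bonds in the imaginary mode.

Lengths alone leave us wanting a second scale for the bonds. The two new bonds show an N8-C7 bond order of 0.27 at the transition state and an N5-C6 bond order of 0.29. Within the two molecules the calculation has an N9-N5 bond order of 2.14 and a C7-C6 bond order of 2.54. We can now ask how far each new bond has come. N8-C7 stands at 21% of its change in bond order, and N5-C6 stands at 22% of its change in bond order. At the transition state, N5-C6 and N8-C7 are about equally far along. The two forming bonds have made 22% of their change in bond order on average at the transition state. The blind forecast that the transition state would be central does not hold: the transition state is early.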